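Consider the step `C[C:7]([NH:3]N)=[C:9]=O>>C/[C:7](=[N:3]\N)[CH:9]=O`, in which a hydrogen changes its place within one molecule. How high is the barrier, and where between the two sides does the transition state stand? For the convention of the answer, energies are given in electronic energy at B3LYP-D3/TZVP in the gas phase, unless something else is named, and a barrier is counted from the reactant as the data set optimised it on its own. Bond orders and charges are ours, at B3LYP-D3(BJ)/def2-SVP on the geometries of the RGD1 data set; the energies are that set's own, at B3LYP-D3/TZVP; the set assigned the saddle point to this reaction with a trained classifier, and it reports no path followed from it at a DFT level. The data set lists this step in the opposite direction: the side told here as the reactant is the one that it lists as the product, and the barrier told here is counted from the data set's own energies of the saddle point and of that side.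

What do the structures show? In the reactant, C7 carries a methyl group, the nitrogen N3 and a double bond to C9, which in turn is doubly bonded to oxygen. N3 holds H3 and a terminal amino group. In the product, the former H3 sits on C9, which is now the carbon of an aldehyde group, and C7 is doubly bonded to N3.

Which bonds change? N3-H3 breaks and C9-H3 forms. C7-C9 drops to a single bond, and C7-N3 rises to a double bond. Nothing else in the skeleton is redrawn, and the product side is one molecule.

What ring do the reacting atoms make at the saddle point? H3 has to be held between N3 and C9, and these two atoms are joined through C7 alone. The reacting atoms are thus N3, H3, C9 and C7, a ring of four atoms.

Where does H3 sit in that ring? The calculation places N3-H3 at 1.35 Å and C9-H3 at 1.50 Å at the transition state.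

How much of each bond is there at that geometry? On the meaning of the terms, charges are IAO charges and bond orders are Wiberg bond orders in the IAO basis, at B3LYP-D3(BJ)/def2-SVP on the data set's geometries. For the two bonds to hydrogen the calculation gives an N3-H3 bond order of 0.48 at the transition state and a C9-H3 bond order of 0.34. For the two skeletal bonds it gives a C7-C9 bond order of 1.41 and a C7-N3 bond order of 1.22.

How far has each bond to hydrogen come, counted as a share of its own change? By the calculation, N3-H3 stands at 48% of its change in bond order, and C9-H3 stands at 38% of its change in bond order. On the average of both, the two forming and breaking bonds have made 43% of their change in bond order on average.

What kind of transition state is this, then? By this measure, the saddle point is central.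

What charge does the hydrogen carry between its two partners? The calculation finds H3 with a charge of 0.11 e at the transition state, next to N3 with a charge of -0.13 e and C9 with a charge of 0.21 e.

How high is the climb to the four-membered ring? The calculation gives a barrier of 48.1 kcal/mol in electronic energy at B3LYP-D3/TZVP in the gas phase (above the reactant as the data set optimised it on its own).

How do the two sides compare in energy? The calculation gives a reaction energy of -25.6 kcal/mol in electronic energy at B3LYP-D3/TZVP in the gas phase (between the molecules of the two sides, each as the data set optimised it on its own).

What does the way back cost? For the back reaction the calculation gives a reverse barrier in electronic energy at B3LYP-D3/TZVP in the gas phase (above the product as the data set optimised it on its own) that comes to 73.7 kcal/mol.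

Answer: a barrier of 48.1 kcal/mol in electronic energy at B3LYP-D3/TZVP in the gas phase (above the reactant as the data set optimised it on its own); a central transition state.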